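Which bonds change when these two ketenes meet, and how high is the barrier for that step?

Let us start with what stands on the reacting atoms as drawn. In `CC(Cl)=[C:7]=[O:1]`, C7 carries a double bond to O1 and a second double bond to a carbon that holds a chlorine atom and a methyl group. In `C[C:5](F)=[C:6]=O`, C5 itself holds a fluorine atom and a methyl group, and it is double-bonded to C6, which is in turn double-bonded to an unlabelled oxygen atom. Each partner is therefore a ketene: three atoms in a chain, joined by two double bonds, with two substituents on the end carbon.

Now write out the whole step: `CC(Cl)=[C:7]=[O:1].C[C:5](F)=[C:6]=O>>C/C(Cl)=[C:7]1\[O:1][C:6](=O)[C@:5]1(C)F`. Follow the labels across the arrow. The chlorinated ketene takes part through its carbon-oxygen double bond, and the fluorinated ketene through its carbon-carbon double bond. The product has a ring of four atoms, three carbons and one oxygen, running C5, C6, O1, C7 and back to C5. C5 now holds four single bonds: to fluorine, to its methyl group, to C6 and to C7. C6 keeps its double bond to the unlabelled oxygen and is joined to O1, so an ester group lies inside the ring. C7 keeps its double bond to the carbon with chlorine and methyl, and that double bond stands outside the ring.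

So how high is the barrier to building this ring?

Energies are electronic, at B3LYP-D3(BJ)/def2-SVP; the barrier is counted from the complex of the two partners; each number in a solvent rests on single points at the gas-phase geometries and is set against the gas phase; 0.5 kcal/mol or less counts as about the same.

The calculation gives this step a barrier of 16.4 kcal/mol in the gas phase.

Acetonitrile lowers the barrier by 2.2 kcal/mol in the conductor-like model and lowers it by 2.1 kcal/mol in SMD.

Toluene lowers the barrier by 1.2 kcal/mol in the conductor-like model and lowers it by 1.1 kcal/mol in SMD.

Of the two solvents in the conductor-like model, acetonitrile gives the lower barrier, by 1.0 kcal/mol.

By charge is meant the IAO charge.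

The labelled atoms are C5, C6, C7 and O1, the atoms of the product's ring as drawn: C5-C7 forms, C6-O1 forms, C5-C6 drops to a single bond, and C7-O1 drops to a single bond.

The labelled atoms bear 0.25 e more charge, whatever its sign, at the transition state than at the reactant end of the path.

Of every 100 steps computed alike whose labelled atoms bear over 0.10 e more charge, signs aside, at the transition state, acetonitrile in the conductor-like model lowers the barrier in 64, leaves it about the same in 21 and raises it in 15: this step is one of the 64 with the lower barrier; in SMD acetonitrile lowers this step's barrier.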